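Student: What changes in this step, atom by atom?

Tutor: Look at what sits on the reacting atoms in `C[C:3](=[O:7])[SiH2:5]C1CCCC1>>C[C:3][O:7][SiH2:5]C1CCCC1`. C3 carries a methyl group, a double bond to O7 and a single bond to Si5. O7 has no other partner. Si5 carries two hydrogens and a cyclopentyl group. That group is a saturated ring of five carbons. As drawn, from left to right, this step is a 1,2-shift of silicon from carbon to oxygen in an acylsilane. One bond forms and one breaks: Si5-O7 forms and Si5-C3 breaks. Silicon passes from C3 to O7. C3-O7 drops to a single bond. O7 ends up between C3 and Si5, with two single bonds. C3 is left with two bonds, to its methyl group and to O7, and no hydrogen stands on it. As drawn, the product is a carbene, with C3 as its carbene carbon.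

Every barrier is taken from the reactant at its lowest located minimum; all barriers rest on electronic energies from B3LYP-D3(BJ)/def2-SVP; the structures are the gas-phase ones throughout, and a solvent model is laid on them in single-point calculations. This step has a barrier of 36.8 kcal/mol in the gas phase and one of 37.0 kcal/mol in a conductor-like polarizable continuum model of toluene: a change of +0.2 kcal/mol. With 105 steps of this class counted, the shifts centre on a median of +0.5 kcal/mol, with eight of ten inside +0.1 kcal/mol to +0.9 kcal/mol; this step belongs to those counted and lies within that span. Should a further step of the class come up, the barrier in the gas phase plus 0.5 kcal/mol serves as the estimate of the one in the conductor-like model of toluene, in most cases within 0.4 kcal/mol (so far does the span reach from its median); what the margin covers is the shift's spread among the counted steps, not a model's error; the margin of this class is larger than half of its median shift (0.4 kcal/mol against 0.5 kcal/mol): in eight of ten counted steps the barrier shifts the same way, by +0.1 kcal/mol at one end and +0.9 kcal/mol at the other. Carried out on this step, the rule gives 36.8 kcal/mol plus 0.5 kcal/mol, that is 37.3 kcal/mol; the barrier computed in the conductor-like model of toluene is 37.0 kcal/mol, and that leaves 0.3 kcal/mol, inside the margin; with nothing added the gap would be 0.2 kcal/mol: on this step the rule does worse than leaving the barrier as it is.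

How often such an estimate holds was counted on some computed cases of the class; for further cases it may hold less often.

With the geometries unchanged, a better level, ωB97M-V/def2-TZVP, gives this step a gas-phase barrier of 29.6 kcal/mol.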